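Start with the groups on the reacting atoms, in the reaction as drawn: `CC(=O)[CH:4]=[N+:1]=[N-:6].CS(=O)(=O)/[N:5]=[CH:2]/C>>CC(=O)[C@@H:4]1[N:1]=[N:6][N:5](S(C)(=O)=O)[C@H:2]1C`. As drawn, from left to right, this step is a 1,3-dipolar cycloaddition of a diazo compound to an imine. Which groups do you see? In the diazo compound, C4 carries one hydrogen and an acetyl group, so a carbonyl carbon stands directly next to the reacting carbon. C4 is doubly bonded to N1, the central nitrogen, which bears the formal plus charge; N6, at the end of the chain, bears the formal minus charge. In the imine, C2 carries one hydrogen and a methyl group, and it is doubly bonded to N5. And what does N5 carry? It carries a methanesulfonyl group, attached through sulfur, with two oxygens and a methyl group on that sulfur. Now, which bonds have to change? Two bonds form: C4-C2 joins the two carbons, and N6-N5 joins the end nitrogen of the diazo unit to the imine nitrogen. C4-N1 drops to a single bond, and C2-N5 drops to a single bond. N1-N6 is drawn as a double bond on both sides of the arrow. What is new in the product? You get a five-membered ring of C4, N1, N6, N5 and C2, with no formal charges left. C4 now bears the acetyl group and C2 the methyl group, each with its hydrogen, and N5 is a ring nitrogen with the sulfonyl group on it. Both ring carbons are drawn with a defined configuration. Gas phase, electronic energies, barriers from the separated molecules; the geometries come from B3LYP-D3(BJ)/def2-SVP. +6.2 kcal/mol: by so much this step's barrier moves from B3LYP-D3(BJ)/def2-SVP, 8.5 kcal/mol, to B3LYP-D3(BJ)/def2-TZVP, 14.7 kcal/mol. The 54 steps of its class computed alike show +3.3 kcal/mol in the median for that change, eight of ten between +2.3 kcal/mol and +4.9 kcal/mol: this step lies over the upper end of that span. The barrier at B3LYP-D3(BJ)/def2-SVP with the class's median added came within 1.6 kcal/mol of the barrier at B3LYP-D3(BJ)/def2-TZVP in eight of ten or more of these steps: allow for as much on a next step of the class. This step's own sum, 11.8 kcal/mol, misses its barrier at B3LYP-D3(BJ)/def2-TZVP by 2.9 kcal/mol: more than the allowance; with nothing added the two barriers lie 6.2 kcal/mol apart; this step is one of the 54 steps counted.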